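Exam question: in the step `C=[C:9](C)[C:4](C)=O.N[CH:6]=[O:7]>>C=[C:9](C)[C@H:6](N)[O:7][C:4](C)=O`, which bonds change, how far is the barrier corrected, and what margin belongs on a further step of the class?

The ring of atoms in which the bonds change holds four atoms at the saddle point: C9, C6, O7 and C4, in that order round the ring. In this step a carbon-carbon bond forms, a carbon-oxygen bond forms, a carbon-carbon bond breaks and a carbon-oxygen double bond becomes a single bond; the steps of its class, steps that start from two molecules, taken from a public data set and computed anew, all share this pattern of bonds between the same elements. The sorting looks at the changing bonds and at which of them share an atom, at nothing beyond in the molecules; the members hold up to 10 non-hydrogen atoms.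

The first molecule is an unsaturated ketone. Its carbonyl carbon C4 bears a methyl group and the carbonyl oxygen and is bonded to C9, an alkene carbon that bears a second methyl group and is doubly bonded to a methylene end. The second molecule is formamide: its carbon C6 bears a hydrogen and an amino group and is doubly bonded to O7. Between these atoms, C9-C6 forms, joining the alkene carbon to the formyl carbon; C4-O7 forms, joining the carbonyl carbon to the formyl oxygen; C4-C9 breaks; and C6-O7 drops to a single bond. The product is an ester: O7 now links C6 to C4, and C4 is the carbonyl carbon of an acetate group. C6 now bears its hydrogen, the amino group, O7 and C9, and C9 bears C6 in place of C4.

In this class two molecules meet at the saddle point; level, geometries and harmonic frequencies: B3LYP-D3(BJ)/def2-SVP; ideal gases, 298.15 K, 1 atm each; barriers count from the separated molecules. To the electronic barrier are added the changes in zero-point energy and thermal enthalpy and the entropy term, which is minus the temperature times the change in entropy. The electronic barrier of this step, 59.5 kcal/mol, becomes 73.0 kcal/mol in free energy: the correction amounts to +13.5 kcal/mol. Taken alone the entropy term amounts to +13.8 kcal/mol; joining two freely moving molecules into one unit at the saddle point trades translation and rotation for vibration. In the 72 steps counted for this class the median correction is +13.2 kcal/mol, four in five from +11.1 kcal/mol to +15.2 kcal/mol; this step's correction lies inside that range. A margin of 2.1 kcal/mol around the electronic barrier plus 13.2 kcal/mol took in at least four in five of these steps: keep it for a further step. Applied here the rule yields 72.7 kcal/mol, the calculation 73.0 kcal/mol; that leaves 0.3 kcal/mol, which is inside the margin.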